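Which groups sit on the reacting atoms of `C[c:4]1[n:8][n:1](-c2ccc(C#N)cc2)[c:6](=O)[o:2]1`? C4 carries a methyl group. N1 carries a benzene ring with a cyano group para to the ring's link to N1. C6 carries a carbonyl oxygen, which has no label. N8 and O2 carry no substituent.

What does the whole step look like as drawn? It reads `C[c:4]1[n:8][n:1](-c2ccc(C#N)cc2)[c:6](=O)[o:2]1>>C[C:4]#[N+:8][N-:1]c1ccc(C#N)cc1.O=[C:6]=[O:2]`.

The step drawn here, read from left to right, is a loss of carbon dioxide from a 1,3,4-oxadiazol-2(3H)-one to a nitrile imine.

How are the labelled atoms joined in the reactant? They make up a five-membered ring. Going round it, C4 is bonded to N8, N8 to N1, N1 to C6, C6 to O2, and O2 to C4. O2 therefore lies between the two ring carbons, and C6 lies between N1 and O2. C4 is the ring carbon that is bonded to N8, and C6 is the ring carbon that holds the carbonyl oxygen.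

Which bonds must break? There are two, and both are ring bonds: C4-O2 breaks and N1-C6 breaks. They lie on either side of the link between C6 and O2, so the ring is cut in two places. One fragment holds C6, O2 and the carbonyl oxygen. The other holds C4, N8 and N1, still joined through the nitrogen-nitrogen bond.

Does any new bond form? None forms between atoms that were separate in the reactant. The change lies in two bonds that stay in place.

What is new in the products? C4-N8 rises to a triple bond, N8 now bears a formal positive charge, and N1 bears a formal negative charge. The open chain keeps the methyl group on C4 and the aryl group on N1. C6-O2 rises to a double bond, and C6 now bears two double bonds to oxygen.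

Counted from the reactant at its lowest located minimum; in this class one molecule passes through the saddle point; all at B3LYP-D3(BJ)/def2-SVP, geometries and harmonic frequencies too, as an ideal gas at 298.15 K and 1 atm.

Added here are the changes in zero-point energy and thermal enthalpy and the entropy term, which is minus the temperature times the change in entropy.

This reaction's barrier: 53.2 kcal/mol in electronic energy, 47.7 kcal/mol in free energy; the correction is -5.5 kcal/mol.

One molecule keeps its translation and nearly all its rotation: the entropy term alone comes to -2.8 kcal/mol.

In the 83 reactions counted for this class the median correction is -5.0 kcal/mol, four in five from -5.7 kcal/mol to -4.2 kcal/mol; here it lies inside that range.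

Taking 5.0 kcal/mol off the electronic barrier of each of these reactions gave the one in free energy to within 0.8 kcal/mol in at least four cases in five: the margin to keep.

Here: 48.2 kcal/mol with the median correction, 47.7 kcal/mol by the calculation: 0.5 kcal/mol apart, inside the margin.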